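How much does a barrier respond to a group that stands on no reacting atom?

The propyl member runs as `[F:2][C:9][F:5].CCCC(C)(C)[C:4]#[CH:6]>>CCCC(C)(C)[C:4]1=[CH:6][C:9]1([F:2])[F:5]`. C9, which carries two fluorines and starts as `[F:2][C:9][F:5]`, meets the triple bond of `[CH:6]#[C:4]C(C)(C)CCC`. C9-C6 and C9-C4 form, a ring closes, and C6-C4 drops to a double bond. The product is `CCCC(C)(C)C1=CC1(F)F`.

What is changed, and where? The phenyl member starts from `[CH:6]#[C:4]C(C)(C)c1ccccc1`, with a phenyl group in the place of the propyl group. Everything else is alike in the two reactions. Both groups hang on the carbon that also bears two methyl groups and is joined to C4. That carbon gains no bond, although it stands next to C4, which does. The varied group is further off: on no reacting atom and next to none.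

Does a change at that remove reach the barrier at all? For all that comes, energies are given in electronic energy at ωB97M-V/def2-TZVP//B3LYP-D3(BJ)/def2-SVP in the gas phase and a barrier is counted from the separated molecules, unless something else is named. Going from the phenyl member to the propyl member lowers the barrier in electronic energy above the separated molecules at ωB97M-V/def2-TZVP//B3LYP-D3(BJ)/def2-SVP in the gas phase by 1.2 kcal/mol, from 12.2 kcal/mol to 11.0 kcal/mol.

What then do the two new bonds look like at the saddle point? C4 stands beside the carbon that bears the group, while C6 carries the hydrogen at the end of the chain. Is C9-C4, at the atom beside the changed site, any different between the two members? And C9-C6? C9-C6 at the transition state of the propyl member, 2.50 Å, is longer than C9-C4, 1.96 Å, and C9-C6 at the transition state of the phenyl member, 2.49 Å, is longer than C9-C4, 1.96 Å.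

How far have the bonds changed by that point, and how evenly do they share the change? In what comes, bond orders are Wiberg bond orders in the IAO basis, at B3LYP-D3(BJ)/def2-SVP. The two members are about the same in the C9-C6 distance, the C9-C4 distance, the mean share of their change in bond order that the two forming bonds have made and the synchronicity, all at the transition state. The transition state is early in both members.

Where does the step end? Each reaction closes its ring from the same three atoms, with the varied group at a remove from that ring. The reaction energy in electronic energy between the separate, relaxed molecules of the two sides at ωB97M-V/def2-TZVP//B3LYP-D3(BJ)/def2-SVP in the gas phase for the phenyl member, -51.0 kcal/mol, and that for the propyl member, -51.4 kcal/mol, are about the same.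

And what does the pair show at the level used for the geometries? The barrier in electronic energy above the separated molecules at B3LYP-D3(BJ)/def2-SVP in the gas phase for the phenyl member, 5.7 kcal/mol, is higher than that for the propyl member, 4.1 kcal/mol.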